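I read the bonds off `CC(=O)N(C)c1cc[c:9]([N:2]=[N+:5]=[N-:8])[n:4]c1>>CC(=O)N(C)c1cc[c:9]2[n:2][n:5][n:8][n:4]2c1`. N4-N8 has to form. N4 is the ring nitrogen next to C9, and N8 is the terminal nitrogen of the azide chain on C9. That is the one new bond on my list. C9-N2 and N5-N8 stay in place and change only in order. No bond on my list breaks. The chain runs C9, N2, N5, N8, so the closure brings its end back onto N4. As drawn, N5 bears a plus charge and N8 a minus charge, and the product is drawn with no formal charges. The product carries a five-membered ring fused to the six-membered one. The new ring holds four nitrogens and one carbon. The amide group stands on the six-membered ring and belongs to none of the changing bonds.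

As drawn, from left to right, this step is an azide-tetrazole ring closure.

So I have three questions. How high is the saddle point between these two structures? How far does that number move when I change the kind of energy? Where does the path end? I take them in that order.

I need an energy now. What follows is electronic energy at ωB97M-V/def2-TZVP on geometries from B3LYP-D3(BJ)/def2-SVP in the gas phase wherever nothing else is named, with each barrier counted from the reactant at its lowest located minimum. The bare electronic energy is my starting point. The calculation gives a barrier of 21.9 kcal/mol in electronic energy above the reactant at its lowest located minimum at ωB97M-V/def2-TZVP//B3LYP-D3(BJ)/def2-SVP in the gas phase.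

Now I add zero-point energy. That step brings me to a barrier of 21.9 kcal/mol in electronic energy with zero-point energy above the reactant at its lowest located minimum at ωB97M-V/def2-TZVP//B3LYP-D3(BJ)/def2-SVP in the gas phase. I check the shift as well. Going from electronic energy to electronic energy with zero-point energy at B3LYP-D3(BJ)/def2-SVP in the gas phase moves the barrier, counted from the reactant at its lowest located minimum, by 0.0 kcal/mol, which counts as about the same.

Enthalpy is my next stop. The enthalpy of activation is the heat content of the saddle point minus that of the reactant, with vibrations and thermal motion included. For this step I write down a barrier of 21.1 kcal/mol in enthalpy above the reactant at its lowest located minimum at ωB97M-V/def2-TZVP//B3LYP-D3(BJ)/def2-SVP in the gas phase. Going from electronic energy to enthalpy at B3LYP-D3(BJ)/def2-SVP in the gas phase moves the barrier, counted from the reactant at its lowest located minimum, by 0.9 kcal/mol, which counts as about the same.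

I go one kind further. Here I get a barrier of 23.8 kcal/mol in free energy (harmonic, 1 atm) above the reactant at its lowest located minimum at ωB97M-V/def2-TZVP//B3LYP-D3(BJ)/def2-SVP in the gas phase. Going from electronic energy to free energy (harmonic, 1 atm) at B3LYP-D3(BJ)/def2-SVP in the gas phase raises the barrier, counted from the reactant at its lowest located minimum, by 1.8 kcal/mol.

Now I change the treatment of the low modes. I arrive at a barrier of 23.2 kcal/mol in free energy (low modes after Grimme, 1 atm) above the reactant at its lowest located minimum at ωB97M-V/def2-TZVP//B3LYP-D3(BJ)/def2-SVP in the gas phase. Going from electronic energy to free energy (low modes after Grimme, 1 atm) at B3LYP-D3(BJ)/def2-SVP in the gas phase raises the barrier, counted from the reactant at its lowest located minimum, by 1.2 kcal/mol.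

The standard state is the last switch I have. I note a barrier of 23.8 kcal/mol in free energy (harmonic, 1 M) above the reactant at its lowest located minimum at ωB97M-V/def2-TZVP//B3LYP-D3(BJ)/def2-SVP in the gas phase. Beside it I place a barrier of 23.2 kcal/mol in free energy (low modes after Grimme, 1 M) above the reactant at its lowest located minimum at ωB97M-V/def2-TZVP//B3LYP-D3(BJ)/def2-SVP in the gas phase.

That settles the second question, and I move to the closed ring. The step comes out with a -4.1 kcal/mol reaction energy in electronic energy between the minima at the two ends of the path at ωB97M-V/def2-TZVP//B3LYP-D3(BJ)/def2-SVP in the gas phase. Beside that stands a 1.9 kcal/mol reaction energy in electronic energy between the minima at the two ends of the path at B3LYP-D3(BJ)/def2-SVP in the gas phase.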